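Question: how high is the barrier for the ring closure `[CH:4]#[N+:2][NH-:6].c1ccc([C:8]#[CH:1])nc1>>c1ccc(-[c:8]2[cH:4][n:2][nH:6][cH:1]2)nc1`, and which numbers can carry that name?

Read the structures first. The three-atom partner `[CH:4]#[N+:2][NH-:6]` has a carbon end C4 that bears one hydrogen, a central N2 with a formal positive charge, and a nitrogen end N6 that bears one hydrogen and a formal negative charge. In the alkyne `c1ccc([C:8]#[CH:1])nc1`, C8 carries the pyridine ring and C1 carries a hydrogen. C4-C8 forms and N6-C1 forms, and the reacting atoms make a ring of five atoms at the transition state. The product `c1ccc(-c2cn[nH]c2)nc1` has the pyridyl group on a ring carbon that stands between two carbon atoms.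

The forecaster reasoned that the small dipole should be very reactive and cheap to bend. It reasoned that the pyridine ring should help attack by the carbon end of the dipole. The forecaster thought that this carbon end would normally go to the terminal alkyne carbon, so that the orientation asked about should pay a price. For the reaction energy, the forecaster argued that trading two pi bonds for two sigma bonds should release much energy, and that the loss of the charge-separated dipole should add to it.

For every energy below, the level is ωB97M-V/def2-TZVP//B3LYP-D3(BJ)/def2-SVP in the gas phase and the energies are given in electronic energy, unless something else is named; a barrier is counted from the separated molecules. The calculation finds a 6.9 kcal/mol barrier in electronic energy above the separated molecules at ωB97M-V/def2-TZVP//B3LYP-D3(BJ)/def2-SVP in the gas phase. On this height, the blind forecast of 11.0 kcal/mol for the barrier in electronic energy above the separated molecules at ωB97M-V/def2-TZVP//B3LYP-D3(BJ)/def2-SVP in the gas phase lies 4.1 kcal/mol over the calculated value. The blind forecast of -76.0 kcal/mol for the reaction energy in electronic energy between the separate, relaxed molecules of the two sides at ωB97M-V/def2-TZVP//B3LYP-D3(BJ)/def2-SVP in the gas phase lies 38.8 kcal/mol over the calculated value.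

Now the kind of energy. With vibrations in their ground state, the same saddle point has a 7.8 kcal/mol barrier in electronic energy with zero-point energy above the separated molecules at ωB97M-V/def2-TZVP//B3LYP-D3(BJ)/def2-SVP in the gas phase. The enthalpy of activation is the difference in enthalpy between the saddle point and the starting molecules, thermal corrections included on both sides. Its value here is a 7.3 kcal/mol barrier in enthalpy above the separated molecules at ωB97M-V/def2-TZVP//B3LYP-D3(BJ)/def2-SVP in the gas phase. Next comes an 18.8 kcal/mol barrier in free energy (harmonic, 1 atm) above the separated molecules at ωB97M-V/def2-TZVP//B3LYP-D3(BJ)/def2-SVP in the gas phase. Treating the low modes differently leaves a 19.5 kcal/mol barrier in free energy (low modes after Grimme, 1 atm) above the separated molecules at ωB97M-V/def2-TZVP//B3LYP-D3(BJ)/def2-SVP in the gas phase. A change of standard state leads to a 17.6 kcal/mol barrier in free energy (low modes after Grimme, 1 M) above the separated molecules at ωB97M-V/def2-TZVP//B3LYP-D3(BJ)/def2-SVP in the gas phase.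

Last, the level of theory on fixed geometries: the barrier in electronic energy above the separated molecules in the gas phase, always with the saddle point and the minima on both sides as optimised at B3LYP-D3(BJ)/def2-SVP, comes to 3.9 kcal/mol at B3LYP-D3(BJ)/def2-SVP, 8.2 kcal/mol at B3LYP/6-31G(d), 3.1 kcal/mol at B3LYP-D3(BJ)/6-31G(d), 6.4 kcal/mol at B3LYP-D3(BJ)/def2-TZVP and 6.9 kcal/mol at ωB97M-V/def2-TZVP.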